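`CC(C)CC[C@@:3]1(F)[N:6]=[N:7]1`

Which of the bonds C3-N6, C3-N7 and N6-N7 are made or broken in `CC(C)CC[C@@:3]1(F)[N:6]=[N:7]1>>CC(C)CC[C:3]F.[N:6]#[N:7]`, and where does this step stand in its class?

The step drawn here, read from left to right, is a loss of dinitrogen from a diazirine to a carbene.

C3-N6 and C3-N7 are the two bonds that break, and no new bond forms between atoms that were apart. N6-N7, a double bond on the left, is a triple bond on the right. The reactant `CC(C)CC[C:3]1(F)[N:6]=[N:7]1` is a three-membered ring of C3, N6 and N7. C3 carries a fluorine atom and an alkyl chain: two methylene groups in a row, ending in a carbon with two methyl groups. N6 and N7 carry nothing beyond the ring bonds. On the product side stand two separate molecules. The carbene `CC(C)CC[C:3]F` has C3 with two neighbours, the fluorine atom and the adjacent methylene carbon of the chain. The other product, `[N:6]#[N:7]`, is dinitrogen, made up of N6 and N7 alone.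

By reaction energy is meant the difference between the separate, relaxed molecules of the two sides; one set of geometries, optimised at B3LYP-D3(BJ)/def2-SVP, serves both levels; the energies are electronic, in the gas phase. This step's reaction energy reads 14.2 kcal/mol at B3LYP-D3(BJ)/def2-SVP and 8.0 kcal/mol at ωB97M-V/def2-TZVP; the shift is -6.2 kcal/mol. Among the 107 steps counted for this class, the median shift is -6.2 kcal/mol and eight of ten fall between -6.8 kcal/mol and -5.3 kcal/mol; this step, one of those counted, lies inside that span. Given a further step of the class, the class's rule gives its reaction energy at ωB97M-V/def2-TZVP as the one at B3LYP-D3(BJ)/def2-SVP less 6.2 kcal/mol, give or take 0.9 kcal/mol (how far the span above reaches from its median); the margin tells how well the one level can stand in for the other in this class, not how accurate either is. Worked on this step, 14.2 kcal/mol less 6.2 kcal/mol makes 8.0 kcal/mol: the value at ωB97M-V/def2-TZVP, to the tenth.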